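`CC(C)(C)[S@@:9](=[O:4])[S:3][CH2:1]c1ccc(Cl)cc1`

The bonds of this reaction change in a ring of five atoms, H1, C1, S3, S9 and O4: `CC(C)(C)[S@@:9](=[O:4])[S:3][CH2:1]c1ccc(Cl)cc1>>CC(C)(C)[S:9][OH:4].Clc1ccc([CH:1]=[S:3])cc1`. The step drawn here, read from left to right, is a syn elimination of a thiosulfinate over five centres, giving a thiocarbonyl compound and a sulfenic acid. The left side is a single molecule, the thiosulfinate `CC(C)(C)[S@@:9](=[O:4])[S:3][CH2:1]c1ccc(Cl)cc1`. Its two sulfur atoms are bonded to each other. S9 carries the tert-butyl group and a double bond to the oxygen O4, while S3 is bonded to C1, a benzylic methylene carbon on a para-chlorophenyl ring. H1 is one of the two hydrogens on C1. The right side holds two molecules. The sulfenic acid `CC(C)(C)[S:9][OH:4]` has a hydroxyl group, made up of O4 and the former H1, on the sulfur S9, which bears the tert-butyl group. The thiocarbonyl compound `[S:3]=[CH:1]c1ccc(Cl)cc1` is a thioaldehyde, in which C1 carries one hydrogen and the para-chlorophenyl ring, and S3 is a terminal sulfur. One bond forms, H1-O4. Two bonds break, H1-C1 and S3-S9. C1-S3 rises to a double bond, and S9-O4 drops to a single bond. The hydrogen H1 thus ends on oxygen, and the sulfur S3 ends on carbon alone. In the thiosulfinate, S9 is drawn as a stereocentre with a defined configuration, and the sulfenic acid is drawn with a two-coordinate S9. Both sides are drawn as neutral molecules. Throughout this class one molecule becomes two; energies, geometries and harmonic frequencies alike come from B3LYP-D3(BJ)/def2-SVP, gas phase; both reaction energies are taken between the separate, relaxed molecules of the two sides, the reactant side's energy being taken off the product side's. This step's reaction energy: 13.8 kcal/mol in electronic energy, 12.1 kcal/mol with zero-point energy; the correction is -1.7 kcal/mol. Every vibration keeps some energy even at absolute zero, its zero-point energy, and the correction is the change of that energy; two molecules made from one have fewer vibrations together than the one had. Across all classes, over 8,900 computed steps in which one molecule becomes two (none larger than 27 non-hydrogen atoms), the corrections centre on a median of -3.7 kcal/mol, with four in five between -5.0 kcal/mol and -2.4 kcal/mol; for a step whose class is not counted, that gives the rule by the count of molecules: electronic reaction energy less 3.7 kcal/mol, margin 1.3 kcal/mol. Among 96 counted steps of this class the median correction is -2.4 kcal/mol; -2.8 kcal/mol to -1.8 kcal/mol holds four in five; the step told here stands over that range. With the class known, take 2.4 kcal/mol off a further step's electronic reaction energy to get the one with zero-point energy, with a margin of 0.6 kcal/mol, and at least four in five of the counted corrections lie that near the median; a margin here is on the correction alone, not on the reaction energy's own accuracy. For this step the estimate by the count of molecules is 10.1 kcal/mol, the computed value 12.1 kcal/mol: 2.0 kcal/mol away, outside the count's margin of 1.3 kcal/mol. With the class's median instead, 13.8 kcal/mol less 2.4 kcal/mol makes 11.4 kcal/mol, 0.7 kcal/mol away from the computed 12.1 kcal/mol, outside the class's margin of 0.6 kcal/mol; the nearer estimate is the class's.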